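Start with the ring of five reacting atoms at the saddle point of this step: `C=C[C:8](C(=O)OC)=[N+:1]=[N-:7].C1[CH:3]=[CH:9]1>>C=C[C@:8]1(C(=O)OC)[N:1]=[N:7][C@@H:9]2C[C@H:3]12`. Which atoms are they? Three come from the diazo ester `C=C[C:8](=[N+:1]=[N-:7])C(=O)OC`: the carbon C8, which carries a vinyl group and the methyl ester group, then the inner nitrogen N1 and the end nitrogen N7. The other two, C3 and C9, are the alkene carbons of the cyclopropene `C1=CC1`, whose remaining ring atom is a methylene carbon.

What does each molecule bring, as drawn? In the diazo ester you see a chain of three atoms, C8, N1 and N7, joined by two double bonds, with a formal plus charge on N1 and a formal minus charge on N7. In the cyclopropene you see one double bond, C3-C9, inside a three-membered ring.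

Now join the ends of the chain to the two alkene carbons. C8-C3 forms at one end and N7-C9 forms at the other, so two new bonds close a ring. C8-N1 drops to a single bond, and C3-C9 drops to a single bond. What do you have in the drawn product? A five-membered ring of C8, N1, N7, C9 and C3 shares the bond C3-C9 with a three-membered ring, which the methylene carbon completes. N1 and N7 carry no formal charge there, and a double bond joins them. C8 now has four single-bonded neighbours or groups: the vinyl group, the ester group, N1 and C3. The drawing has three stereocentres, at C8, C9 and C3. At the saddle point the ester carbonyl group is s-trans to the reacting double bond C8-N1.

What does it cost to bring these five atoms into that ring? No structure was relaxed in a solvent: each number there rests on single points at the gas-phase geometries and is set against the gas phase; energies are electronic, at B3LYP-D3(BJ)/def2-SVP, the barrier counted from the complex of the two partners; 0.5 kcal/mol or less counts as about the same. For the step as drawn, the calculation finds a barrier of 13.9 kcal/mol in the gas phase. Look again at C8: the vinyl group and the ester group both stay on it in the product. In acetonitrile the conductor-like model raises the barrier by 0.2 kcal/mol and SMD lowers it by 0.2 kcal/mol: both count as about the same as in the gas phase. In toluene the conductor-like model raises the barrier by 0.1 kcal/mol and SMD lowers it by 0.2 kcal/mol: both count as about the same as in the gas phase. In the conductor-like model the barrier comes out about the same in acetonitrile and in toluene: 0.1 kcal/mol apart. The charges are IAO charges. The labelled atoms are the diazo carbon C8, the nitrogens N1 and N7 and the alkene carbons C3 and C9: at them C8-C3 and N7-C9 form, and C8-N1 and C3-C9 each drop to a single bond. The labelled atoms bear 0.19 e less charge, whatever its sign, at the transition state than at the reactant end of the path. Of every 100 steps computed alike whose labelled atoms bear over 0.10 e less charge, signs aside, at the transition state, acetonitrile in the conductor-like model lowers the barrier in 31, leaves it about the same in 37 and raises it in 32: this step is one of the 37 with about the same barrier; in SMD acetonitrile leaves this step's barrier about the same.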